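`CC(=O)O/[CH:4]=[CH:5]/[CH:1]=[CH2:8].C=C[CH:6]=[O:3]>>C=C[C@@H:6]1[CH2:8][CH:1]=[CH:5][C@@H:4](OC(C)=O)[O:3]1`

`C/[CH:4]=[CH:5]/[CH:1]=[CH2:8].C=C[CH:6]=[O:3]>>C=C[C@H:6]1[CH2:8][CH:1]=[CH:5][C@H:4](C)[O:3]1`

Taken from left to right as drawn, the one reaction is a hetero-Diels-Alder reaction of a diene with a heterodienophile and so is the other.

A single group separates the two structures: the acetoxy member carries an acetoxy group on C4 where the methyl member carries a methyl group. On the left-hand side of each reaction stand two molecules. One is the diene, a chain of four carbons, C8, C1, C5 and C4, drawn with double bonds C8-C1 and C5-C4 and with the changed group on the end carbon C4. The other is the aldehyde, the same molecule in both members, with C6 double-bonded to O3 and a vinyl group on C6. On the right-hand side of each reaction stands one molecule, with a ring of six atoms: C8, C1, C5, C4, O3 and C6. In both members, C8-C6 forms and C4-O3 forms. C8-C1 drops to a single bond, C5-C4 drops to a single bond, C6-O3 drops to a single bond, and C1-C5 rises to a double bond. The changed group sits directly on C4 on both sides, bound through its oxygen in the acetoxy member and through its carbon in the methyl member. C4 is thus an atom whose bonds change: on the right-hand side it is the ring carbon bonded to O3 and bearing the group.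

Right-hand side less left-hand side, taken between the separate, relaxed molecules of the two sides: that is either member's reaction energy; the four reaction energies are electronic energies, computed at B3LYP-D3(BJ)/def2-SVP; which member has the lower, that is the more negative, reaction energy is said only for differences above 1.0 kcal/mol; the four numbers rest on the structures optimised in the gas phase. In the gas phase the reaction energy of the acetoxy member is -27.0 kcal/mol and that of the methyl member -22.4 kcal/mol; the acetoxy member's reaction energy is the lower of the two, by 4.6 kcal/mol. Taken in a conductor-like polarizable continuum model of toluene, the reaction energy is -25.6 kcal/mol in the acetoxy member's case and -20.9 kcal/mol in the methyl member's; the acetoxy member's reaction energy is the lower of the two, by 4.7 kcal/mol. Subtracting the acetoxy member's reaction energy from the methyl member's gives the energy of a formal exchange: the methyl member's reaction forwards, the acetoxy member's backwards. The shifts from the gas phase to the conductor-like model of toluene are +1.4 kcal/mol (the acetoxy member) and +1.5 kcal/mol (the methyl member); that takes the difference from +4.6 kcal/mol to +4.7 kcal/mol: a change of 0.1 kcal/mol. For this class the count runs over 479 pairs, which draw on 470 reactions: the median shift of a reaction energy is 1.1 kcal/mol in size, the median change of a difference 0.3 kcal/mol; eight in ten differences change by 0.7 kcal/mol or less; ranking is possible in the gas phase for 337 pairs: in the conductor-like model of toluene the ranking comes out the same in 324, opposite in none, too close to call in 13; this pair was itself counted. Looking ahead to the next pair of this class, estimate the difference in the conductor-like model of toluene by the one in the gas phase; eight times out of ten the two lie within 0.7 kcal/mol; the ranking is kept in 324 of 337 ranked pairs; the 0.3 kcal/mol of a difference compares with 1.1 kcal/mol for a reaction energy on its own: at least double; the accuracy of the continuum model is not what these counts test. This pair: a change of 0.1 kcal/mol in the difference, within the 0.7 kcal/mol that covers eight pairs in ten; in the gas phase as in the conductor-like model of toluene, the lower reaction energy belongs to the acetoxy member.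

How often such an estimate holds was counted on some computed cases of the class; for further cases it may hold less often.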